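In `C1COC([N+:2](=[CH2:8])[CH-:1]/[CH:4]=[CH:9]\[CH3:3])O1>>C1COC([N:2]([CH3:8])/[CH:1]=[CH:4]\[CH:9]=[CH2:3])O1`, the bond to be made is H3-C8 and the bond to be broken is H3-C3. The step drawn here, read from left to right, is a [1,6] shift of hydrogen from a methyl group, cis to the dipole on the far carbon of the vinyl group, to the methylene end of a vinyl azomethine ylide, giving an N-methyl-1-aminodiene. On the left stands a neutral molecule with formal charges: N2 bears the positive charge and C1 the negative one. N2 is joined by a double bond to C8, by a single bond to C1, and by a single bond to the ring carbon that lies between the two oxygen atoms of a five-membered ring; the other two ring carbons are methylene groups. C8 carries two hydrogens. From C1 a chain runs through C4 and C9 to C3, with a double bond between C4 and C9, and C3 carries three hydrogens, H3 among them. On the right the formal charges are gone, and N2 is a neutral amine nitrogen with three single bonds, to the ring carbon, to C1 and to C8. H3 has passed from C3 to C8, which now carries three hydrogens, and C3 keeps two. C3-C9 rises to a double bond, C4-C1 rises to a double bond, C9-C4 drops to a single bond and N2-C8 drops to a single bond. Across the new double bond C4-C1, N2 and C9 stand cis to each other. One set of geometries, optimised at B3LYP-D3(BJ)/def2-SVP, serves both levels; by reaction energy is meant the difference between the reactant and the product, each at its lowest located minimum; all energies are electronic energies in the gas phase. For this step the calculation gives a reaction energy of -27.3 kcal/mol at M06-2X/def2-TZVP and of -29.2 kcal/mol at ωB97M-V/def2-TZVP: the reaction energy shifts by -1.9 kcal/mol. Over 127 counted steps of this class, the median shift is -1.7 kcal/mol and eight of ten fall between -2.6 kcal/mol and -1.0 kcal/mol; this step is not among those counted; it lies inside that span. For a further step in this class, its reaction energy at M06-2X/def2-TZVP less 1.7 kcal/mol stands for the one at ωB97M-V/def2-TZVP; 0.9 kcal/mol is the margin, as far as that span reaches from the median; the margin tells how well the one level can stand in for the other in this class, not how accurate either is; in this class the margin exceeds half of the median shift (0.9 kcal/mol against 1.7 kcal/mol): eight of ten counted steps shift the same way, by anything from -2.6 kcal/mol to -1.0 kcal/mol, so the rule gives the direction rather than the size. For this step the rule yields -27.3 kcal/mol less 1.7 kcal/mol, that is -29.0 kcal/mol; at ωB97M-V/def2-TZVP the calculation gives -29.2 kcal/mol; the two values lie 0.2 kcal/mol apart, inside the margin; without the median shift the two values lie 1.9 kcal/mol apart.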